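When people quote "the barrier" of a reaction, which number do they mean?

Let us take one step and begin with what is drawn: `C=C[C:5]#[N+:8][O-:7].C[C:1](c1ncco1)=[O:2]>>C=C[C:5]1=[N:8][O:7][C@@:1](C)(c2ncco2)[O:2]1`. In the first molecule, C5 carries a vinyl group and is triple-bonded to N8, and N8 carries O7, which has the negative charge. In the second, C1 is double-bonded to O2 and carries a methyl group and a five-membered ring holding one nitrogen and one oxygen. The step drawn here, read from left to right, is a 1,3-dipolar cycloaddition of a nitrile oxide to a carbonyl group. Two bonds form, C5-O2 and O7-C1, while O2-C1 drops to a single bond and C5-N8 drops to a double bond. At the transition state the reacting atoms form a ring of five atoms.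

So we have one saddle point, and your question becomes two questions. How high does it stand above the two molecules? And what happens to that height when zero-point energy comes in, then enthalpy, then free energy?

Let us fix the reference for the first of these: energies are given in electronic energy at ωB97M-V/def2-TZVP//B3LYP-D3(BJ)/def2-SVP in the gas phase, unless something else is named, and a barrier is counted from the separated molecules. On that footing, the step has an 11.2 kcal/mol barrier in electronic energy above the separated molecules at ωB97M-V/def2-TZVP//B3LYP-D3(BJ)/def2-SVP in the gas phase.

Zero-point energy is the next stop on our way, and there the calculation places an 11.9 kcal/mol barrier in electronic energy with zero-point energy above the separated molecules at ωB97M-V/def2-TZVP//B3LYP-D3(BJ)/def2-SVP in the gas phase. Enthalpy comes next, with an 11.3 kcal/mol barrier in enthalpy above the separated molecules at ωB97M-V/def2-TZVP//B3LYP-D3(BJ)/def2-SVP in the gas phase.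

Now for the quantity many people have in mind when they say "barrier". The free energy of activation is the free energy of the transition state minus that of the reactants in their standard state. For this step the harmonic treatment yields a 24.8 kcal/mol barrier in free energy (harmonic, 1 atm) above the separated molecules at ωB97M-V/def2-TZVP//B3LYP-D3(BJ)/def2-SVP in the gas phase. Viewed as a shift, going from electronic energy to free energy (harmonic, 1 atm) at B3LYP-D3(BJ)/def2-SVP in the gas phase raises the barrier, counted from the separated molecules, by 13.6 kcal/mol.

Two choices remain inside the free energy. The treatment of the low modes is one of them, and it brings us to a 25.4 kcal/mol barrier in free energy (low modes after Grimme, 1 atm) above the separated molecules at ωB97M-V/def2-TZVP//B3LYP-D3(BJ)/def2-SVP in the gas phase. The standard state is the other. With that choice changed, the harmonic treatment stands at a 22.9 kcal/mol barrier in free energy (harmonic, 1 M) above the separated molecules at ωB97M-V/def2-TZVP//B3LYP-D3(BJ)/def2-SVP in the gas phase. The matching entry for the low modes is a 23.5 kcal/mol barrier in free energy (low modes after Grimme, 1 M) above the separated molecules at ωB97M-V/def2-TZVP//B3LYP-D3(BJ)/def2-SVP in the gas phase.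

Finally, let us look at where the step leads. The step has a reaction energy of -31.1 kcal/mol in electronic energy between the minima at the two ends of the path at ωB97M-V/def2-TZVP//B3LYP-D3(BJ)/def2-SVP in the gas phase. The path has a reaction energy of -19.9 kcal/mol in electronic energy between the minima at the two ends of the path at B3LYP-D3(BJ)/def2-SVP in the gas phase.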